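Look at `[CH3:5][OH:8].C/[N:6]=[CH:7]/C1CC1>>[CH2:5]=[O:8].C[NH:6][CH2:7]C1CC1` and start with what sits around the reacting atoms. You have methanol, `[CH3:5][OH:8]`: C5 carries three hydrogens, H5 among them, and its oxygen O8 carries H8. Beside it stands the imine `C/[N:6]=[CH:7]/C1CC1`. What is attached at its double bond? N6 bears a methyl group, and C7 bears one hydrogen and a cyclopropyl group. That group is a ring of three carbons. The step drawn here, read from left to right, is an uncatalysed transfer of two hydrogens from an alcohol to an imine.

Now follow the labels. Where does each hydrogen travel? H5 starts on C5 and ends on C7: H5-C5 breaks and H5-C7 forms. H8 starts on O8 and ends on N6: O8-H8 breaks and H8-N6 forms. You can see that both hydrogens leave from one bonded pair, C5 and O8, and arrive at another, C7 and N6. What happens between the heavy atoms of those pairs? C5-O8 rises to a double bond, and C7-N6 drops to a single bond. The methyl group on N6 and the ring on C7 take no part in any bond change as drawn.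

What do you find on the far side of the arrow? Formaldehyde, `[CH2:5]=[O:8]`, has C5 bearing two hydrogens and O8 bearing none. The amine `C[NH:6][CH2:7]C1CC1` has C7 bearing two hydrogens beside its ring, and N6 bearing the former H8 beside its methyl group.

On geometries from B3LYP-D3(BJ)/def2-SVP throughout: electronic energies in the gas phase, with barriers from the separated molecules. 21.0 kcal/mol at B3LYP-D3(BJ)/def2-SVP, 26.3 kcal/mol at B3LYP-D3(BJ)/def2-TZVP: this step's barrier moves by +5.3 kcal/mol between the two. Of its class 92 steps are computed alike: for them that move has a median of +5.8 kcal/mol, and eight of ten lie between +5.0 kcal/mol and +6.7 kcal/mol: this step lies inside that span. Add the class's median to a barrier at B3LYP-D3(BJ)/def2-SVP: in eight of ten or more of these steps the sum lay within 0.9 kcal/mol of the barrier at B3LYP-D3(BJ)/def2-TZVP; on a next step of the class allow for as much. For this step too the sum came within the allowance: 26.8 kcal/mol, 0.5 kcal/mol from its barrier at B3LYP-D3(BJ)/def2-TZVP; without the median added the miss is 5.3 kcal/mol; this step is one of the 92 steps counted.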